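We begin at the whiteboard with the bonds that form and break in this step: `[Pd:6](<-[C:2]1N(c2c(cccc2C)C)C=CN1c1c(C)cccc1C)([C@@H:3](C(=O)OC)[CH2:5]c1ccc2nc(-c3cccc(c3)OC)c(NC3CCCC3)n2c1)[Br:1]>>[PdH:6]<-1([Br:1])(<-[C:2]2N(c3c(cccc3C)C)C=CN2c2c(C)cccc2C)<-[CH:5](c2cn3c(NC4CCCC4)c(nc3cc2)-c2cccc(OC)c2)=[CH:3]1C(OC)=O` As drawn, Pd6-H5 forms, and C5-H5 breaks; C5 joins Pd6 as part of the bound alkene. The step is a beta-hydride elimination at palladium. At the start Pd6 carries a dixylyl imidazolylidene carbene and bromide. The origin of both energies and geometries is a neural network potential named OrbMol v2. The drawing leaves it out, but at the start H5 and C5 are already held by Pd6, an agostic contact. On the carbon chain, C3 carries a methyl ester and C5 carries a fused heteroaryl ring. This is one step of the cycle, from a complex treated as already formed. At the start C3 stands across Pd6 from C2, at the end the former H5 from Br1, and no rearranged form was computed.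

The forecaster saw the drawing, the type of step and a note on the start, and no number. It read the start as a neutral, roughly T-shaped palladium alkyl, with the strongly donating carbene C2 opposite C3 and the open site already partly filled by the C5-H5 bond, and it reasoned that much of the cost of bringing that bond to the metal had been paid, so the barrier should be small. It took the two strong donors facing each other as a strain on the Pd6-C3 bond that favoured a side-on olefin hold, with the hydride then settling comfortably opposite bromide, a weak donor. Against this it set the ester on C3, which strengthens the metal-alkyl bond, while the fused ring on C5 promised a conjugated, electron-poor olefin that accepts back-donation well from the electron-rich metal. It thought the xylyl flanks would crowd the flat olefin somewhat, yet also favour low coordination. It weighed the lost agostic contact and carbon-hydrogen bond against the new palladium-hydride bond and the olefin hold, and judged the step slightly uphill. That mildly endothermic step pointed it to a late saddle, with the hydrogen almost fully bound to palladium and C5-H5 well stretched.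

Now we put the forecast on the board beside the calculation. OrbMol v2 approximates ωB97M-V/def2-TZVPD, and a small network taught at that level on similar steps corrected its electronic energies. We take the energies first. The scale is gas-phase electronic energy, from the starting minimum. We find a saddle point 2.1 kcal/mol above the start. The barrier belongs to one starting conformer. The guess for the barrier, 6.0 kcal/mol, proved 3.9 kcal/mol too high. The end lies 2.3 kcal/mol below the start. On end minus start the forecaster named 3.0 kcal/mol, which is 5.3 kcal/mol too high. In one direction, forward or back, the barrier lies near the method's error. The electronic energies include no zero-point energy, and a hydrogen moves in this step.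

Where does the hydrogen sit on the metal? At the saddle point Pd6-H5 is 1.56 Å, in the second minimum 1.52 Å. The guess of 1.60 Å for Pd6-H5 in the transition state proved 0.04 Å too long. How far has it left its carbon? C5-H5 runs from 1.22 Å in the first minimum to 1.65 Å in the transition structure. The guess of 1.50 Å for C5-H5 at the saddle came out 0.15 Å too short. We turn next to the carbon frame. Pd6-C5 is 2.27 Å in the first minimum and 2.22 Å at the transition state. Pd6-C3 moves from 2.05 Å in the first minimum to 2.12 Å in the transition structure and to 2.23 Å in the second minimum. C3-C5 is 1.41 Å at the saddle, against 1.48 Å in the first minimum and 1.37 Å in the second minimum. The remaining ligands come last on our board. In the first minimum Pd6-Br1 is 2.44 Å, at the saddle point 2.50 Å, in the second minimum 2.57 Å. Pd6-C2 stands at 2.03 Å at the transition state, against 2.05 Å in the first minimum and 1.99 Å in the second minimum. The angle C3-Pd6-Br1 goes from 97° through 95° at the saddle point to 88°. At the end the two groups on the bound alkene stand on opposite sides of the double bond.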